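The two reactants are `N[CH:4]=[O:6]` and `C=[CH:7][NH:9]N`. In the first, the carbon C4 carries an amino group and a hydrogen and is doubly bonded to the oxygen O6. In the second, the nitrogen N9 sits between a vinyl carbon, C7, and a terminal amino group, and it keeps one hydrogen of its own. The product, `C=[CH:7][O:6][C@H:4](N)[NH:9]N`, is a single molecule in which C7 is bonded to O6 and C4 holds N9, so the vinyl group has changed hands from nitrogen to oxygen. Reading the two sides against each other gives the bookkeeping. N9-C4 forms. C7-O6 forms. N9-C7 breaks. C4-O6 drops to a single bond. The double bond of the vinyl group is drawn unchanged on both sides. The four reacting atoms, C4, O6, C7 and N9, close a ring of four atoms at the transition state.

What would one expect from the structures alone? The forecaster reasoned that an exchange around so small a ring should be costly, since the forming and breaking bonds would have to overlap in a tight arrangement. It reasoned that the lone pair on N9, next to an amino group, should make a good nucleophile toward C4. The forecaster thought that the amino group on C4 would donate into the carbonyl group and would make C4 a poor electrophile. It reasoned that delocalisation of the nitrogen lone pair into the vinyl group should weaken the nucleophile somewhat. To the forecaster, attack of O6 on a vinylic carbon whose double bond stays intact was an awkward substitution that should contribute to the cost. The forecaster concluded that the engagement of the lone pair with C4 should be the easiest part, so that N9-C4 was expected to be further along than N9-C7. The forecaster pictured N9-C7 as still held by conjugation with the vinyl group, and it guessed a stretched length for that bond.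

The geometry of the saddle point comes next. The calculation gives N9-C4 at 1.54 Å and C7-O6 at 1.72 Å and N9-C7 at 1.69 Å at the transition state. For the new carbon-nitrogen bond, the forecast of 1.85 Å for N9-C4 came out 0.31 Å too long. For the bond to the vinyl carbon, the forecast of 1.95 Å for N9-C7 came out 0.26 Å too long.

Lengths of different kinds of bond are awkward to set side by side, and bond orders serve here; the charges are IAO charges and the bond orders are of Wiberg's kind, in the IAO basis, at B3LYP-D3(BJ)/def2-SVP on the data set's geometries. The calculation finds an N9-C4 bond order of 0.83 at the transition state, a C7-O6 bond order of 0.56 and an N9-C7 bond order of 0.67. The former carbonyl bond shows a C4-O6 bond order of 1.07. As shares of each bond's change between the two sides: N9-C4 has made 83% of its change in bond order, C7-O6 has made 53% of its change in bond order, and N9-C7 has made 43% of its change in bond order. On the two bonds at nitrogen: the blind forecast that N9-C4 would be further along than N9-C7 at the transition state holds: at the transition state, N9-C7 is less advanced than N9-C4. For the two forming bonds, at the transition state, C7-O6 is less advanced than N9-C4. On average, the three forming and breaking bonds have made 60% of their change in bond order on average at the transition state, and the saddle point is central. How is charge spread around the ring? The calculation places a charge of 0.29 e on C4 at the transition state and a charge of -0.54 e on O6, with a charge of 0.09 e on C7 and a charge of -0.09 e on N9.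

Only now the question of height. A convention is needed: unless something else is named, an energy here is an electronic energy at B3LYP-D3/TZVP in the gas phase, and a barrier is counted from the separate reactants, each as the data set optimised it on its own. The energies are the RGD1 data set's own, at B3LYP-D3/TZVP; the set assigned the saddle point to this reaction with a trained classifier and reports no path followed from it at a DFT level; bond orders and charges are ours, at B3LYP-D3(BJ)/def2-SVP on the data set's geometries. The calculation gives a barrier of 58.1 kcal/mol in electronic energy at B3LYP-D3/TZVP in the gas phase (above the separate reactants, each as the data set optimised it on its own). Against that number, the blind forecast of 44.0 kcal/mol for the barrier in electronic energy at B3LYP-D3/TZVP in the gas phase (above the separate reactants, each as the data set optimised it on its own) came out 14.1 kcal/mol too low. For the two sides, the calculation gives a reaction energy of 8.3 kcal/mol in electronic energy at B3LYP-D3/TZVP in the gas phase (between the molecules of the two sides, each as the data set optimised it on its own). For the way back, it gives a reverse barrier of 49.8 kcal/mol in electronic energy at B3LYP-D3/TZVP in the gas phase (above the product as the data set optimised it on its own).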